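Note to self, on carbon dioxide leaving a ring. `O=[C:3]1[O:6][CH2:2][CH:1]=[CH:9][C@H:7]1C(F)(F)F` is a six-membered ring. C7 carries the trifluoromethyl group and one hydrogen, and it is bonded to the carbonyl carbon C3 on one side and the alkene carbon C9 on the other. C3 also holds the oxygen outside the ring and is bonded to the ring oxygen O6. O6 is bonded to the methylene carbon C2, and C2 to the alkene carbon C1, which is double-bonded to C9.

The whole step: `O=[C:3]1[O:6][CH2:2][CH:1]=[CH:9][C@H:7]1C(F)(F)F>>O=[C:3]=[O:6].FC(F)(F)/[CH:7]=[CH:9]\[CH:1]=[CH2:2]`. Two bonds break, C7-C3 and C2-O6. C3 leaves with both its oxygens as `O=[C:3]=[O:6]`, and O6-C3 rises to a double bond. The four ring carbons C7, C9, C1 and C2 stay behind as the chain of the diene `[CH2:2]=[CH:1]/[CH:9]=[CH:7]\C(F)(F)F`, with the trifluoromethyl group on C7. C7-C9 and C1-C2 each rise to a double bond, and C9-C1 drops to a single bond.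

The saddle point and the minima on both sides were optimised at B3LYP-D3(BJ)/def2-SVP, and every other level here is a single point on those geometries. How high is the barrier for this step? How far does that number differ from level to level, and where does the reaction energy land each time?

For the energies: unless something else is named, an energy here is an electronic energy at B3LYP-D3(BJ)/def2-SVP in the gas phase, and a barrier is counted from the reactant at its lowest located minimum. Start with the level of the geometries. The calculation gives the step a barrier in electronic energy above the reactant at its lowest located minimum at B3LYP-D3(BJ)/def2-SVP in the gas phase that comes to 46.2 kcal/mol. Between the two sides it finds a reaction energy of 1.1 kcal/mol in electronic energy between the separate, relaxed molecules of the two sides at B3LYP-D3(BJ)/def2-SVP in the gas phase.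

Next comes the level that keeps the basis set and changes the functional. On those geometries the step has a barrier in electronic energy above the reactant at its lowest located minimum at PBE0-D3(BJ)/def2-SVP//B3LYP-D3(BJ)/def2-SVP in the gas phase that comes to 51.7 kcal/mol. The two sides come out with a reaction energy of 8.2 kcal/mol in electronic energy between the separate, relaxed molecules of the two sides at PBE0-D3(BJ)/def2-SVP//B3LYP-D3(BJ)/def2-SVP in the gas phase. Going from B3LYP-D3(BJ)/def2-SVP to PBE0-D3(BJ)/def2-SVP//B3LYP-D3(BJ)/def2-SVP, in electronic energy in the gas phase, raises the barrier, counted from the reactant at its lowest located minimum, by 5.6 kcal/mol.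

The remaining level changes both the functional and the basis set. Here the step has a barrier in electronic energy above the reactant at its lowest located minimum at ωB97X-D/6-311+G(d,p)//B3LYP-D3(BJ)/def2-SVP in the gas phase that comes to 50.4 kcal/mol. On the same geometries the two sides show a reaction energy of -1.4 kcal/mol in electronic energy between the separate, relaxed molecules of the two sides at ωB97X-D/6-311+G(d,p)//B3LYP-D3(BJ)/def2-SVP in the gas phase. Going from B3LYP-D3(BJ)/def2-SVP to ωB97X-D/6-311+G(d,p)//B3LYP-D3(BJ)/def2-SVP, in electronic energy in the gas phase, raises the barrier, counted from the reactant at its lowest located minimum, by 4.2 kcal/mol.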